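`O=[c:8]1[o:3][c:5](-c2ccc(-c3cccc(F)c3)o2)[n:7][s:1]1`

The ring carbon C5 carries a furan ring, joined through a furan carbon next to the furan oxygen, and the ring carbon C8 carries an exocyclic carbonyl oxygen: `O=[c:8]1[o:3][c:5](-c2ccc(-c3cccc(F)c3)o2)[n:7][s:1]1>>O=[C:8]=[O:3].Fc1cccc(-c2ccc([C:5]#[N+:7][S-:1])o2)c1`. The step drawn here, read from left to right, is a loss of carbon dioxide from a 1,3,4-oxathiazol-2-one to a nitrile sulfide. The reactant is a neutral five-membered heterocycle, and its ring runs from S1 to C8, O3, C5 and N7 and back to S1. C8 lies between S1 and O3, C5 lies between O3 and N7, and N7 lies between C5 and S1. The other carbon next to the furan oxygen bears a phenyl ring, and this phenyl ring has one fluorine atom meta to its link with the furan. S1, O3 and N7 carry no substituent, and no hydrogen atom stands on any of the five ring atoms. Two ring bonds break in this step: C5-O3 and S1-C8. The bond C8-O3 lies between these two in the ring, and the nitrogen-sulfur bond stands unchanged in the drawn structures. The ring is thus cut into two units: one holds C8, O3 and the carbonyl oxygen, and the other holds C5, N7 and S1, with the furan and its fluorophenyl group unchanged on C5. New on the right are carbon dioxide, in which C8-O3 is a double bond and C8 bears two double bonds to oxygen, and an open chain in which C5-N7 is drawn as a triple bond, N7 bears a formal positive charge and the terminal S1 bears a formal negative charge. Gas phase, electronic energies, barriers from the reactant at its lowest located minimum; the geometries come from B3LYP-D3(BJ)/def2-SVP. From B3LYP-D3(BJ)/def2-SVP to ωB97M-V/def2-TZVP this step's barrier goes from 35.2 kcal/mol to 43.4 kcal/mol: by +8.2 kcal/mol. Among the 97 steps of its class computed alike the median move is +7.5 kcal/mol; between +6.5 kcal/mol and +8.0 kcal/mol lie eight of ten: this step lies over the upper end of that span. For a next step of this class computed alike: add the class's median to the barrier at B3LYP-D3(BJ)/def2-SVP and allow for 1.0 kcal/mol: so near the sum came to the barrier at ωB97M-V/def2-TZVP in eight of ten or more of these steps. This step's own sum, 42.7 kcal/mol, misses its barrier at ωB97M-V/def2-TZVP by 0.7 kcal/mol: within the allowance.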